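We begin at the reactant end of the path, with the anion `Fc1cc2[c:10]([C:1](=[O:7])[O-:8])[n:3][o:9][c:4]2cc1Br` and its bonds as drawn. It has a five-membered ring fused to a six-membered carbon ring, and on that carbon ring fluorine and bromine stand on neighbouring atoms. Within the heterocycle, C10 is bonded to N3, N3 to O9 and O9 to C4. C10 also carries the carboxylate group, whose carbon is C1 and whose oxygens are O7 and O8, with the formal negative charge drawn on O8.

Written out, the step is `Fc1cc2[c:10]([C:1](=[O:7])[O-:8])[n:3][o:9][c:4]2cc1Br>>[O:7]=[C:1]=[O:8].Fc1cc([C:10]#[N:3])[c:4]([O-:9])cc1Br`. The step drawn here, read from left to right, is a Kemp decarboxylation, in which a 1,2-benzisoxazole-3-carboxylate loses carbon dioxide as the N-O bond breaks, drawn as one step. Two bonds break, C1-C10 and N3-O9, and no bond is drawn as forming between atoms that were apart. One anion goes in and two species come out: carbon dioxide, `[O:7]=[C:1]=[O:8]`, with C1 now doubly bonded to both O7 and O8, and the anion `[N:3]#[C:10]c1cc(F)c(Br)c[c:4]1[O-:9]`. In that second species C10 and N3 belong to a cyano group, joined by a triple bond, and O9 is attached to C4 alone and bears the formal negative charge.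

The drawing leaves open how high the barrier stands, where on the way the transition state lies, and in what sequence the two bonds go. What follows is electronic energy at B3LYP-D3(BJ)/ma-def2-SVP (with p functions on hydrogen) in a conductor-like polarizable continuum model of acetonitrile, with each barrier counted from the minimum at the reactant end of the path, wherever nothing else is named; the geometries were optimised in that medium too. Charges are IAO charges and bond orders are Wiberg bond orders in the IAO basis.

Where do C1, C10, N3 and O9 stand near the start of the stretch in which the bonds change? Once 1% of the stretch of the path in which the bonds change lies behind, the electronic energy at B3LYP-D3(BJ)/ma-def2-SVP (with p functions on hydrogen) in a conductor-like polarizable continuum model of acetonitrile has come to 4.0 kcal/mol above the minimum at the reactant end of the path; C1-C10 measures 1.56 Å (bond order 0.87), N3-O9 measures 1.46 Å (0.99).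

How high does the path go? The calculation finds a barrier of 20.1 kcal/mol in electronic energy above the minimum at the reactant end of the path at B3LYP-D3(BJ)/ma-def2-SVP (with p functions on hydrogen) in a conductor-like polarizable continuum model of acetonitrile. Beside it stands a barrier of 28.1 kcal/mol in electronic energy above the minimum at the reactant end of the path at ωB97M-V/def2-TZVP//B3LYP-D3(BJ)/ma-def2-SVP (with p functions on hydrogen) in a conductor-like polarizable continuum model of acetonitrile.

Where does the transition state lie on the way? 54% of the stretch of the path in which the bonds change lies before the transition state. How far have the bond changes come there? Judged by how far the bond changes have come at the transition state, 55% on average (under 40% early, over 60% late), the transition state is central; the per cent of the stretch says where it lies on the way, which is another measure. Which of the two breaking bonds has come further at the transition state? At the transition state, N3-O9 is further along than C1-C10.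

And do C1-C10 and N3-O9 change together, or one after the other? Along the path C1-C10 lags behind N3-O9. N3-O9 reaches half of its change at 43% of the stretch of the path in which the bonds change, while C1-C10 reaches half of its change at 58% of that stretch. Along the path the bonds change in one stage.

Past the transition state, attention returns to the atoms C1 and C10 and the atoms N3 and O9: once 96% of the stretch of the path in which the bonds change lies behind, the electronic energy at B3LYP-D3(BJ)/ma-def2-SVP (with p functions on hydrogen) in a conductor-like polarizable continuum model of acetonitrile has come to 5.1 kcal/mol above the minimum at the reactant end of the path; C1-C10 measures 2.25 Å (bond order 0.08), N3-O9 measures 2.46 Å (0.06). The point at 96% of that stretch is not the path's end: its energy stands 31.3 kcal/mol above the minimum at the product end of the path. The calculation gives a reaction energy of -26.2 kcal/mol in electronic energy between the minima at the two ends of the path at B3LYP-D3(BJ)/ma-def2-SVP (with p functions on hydrogen) in a conductor-like polarizable continuum model of acetonitrile.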